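Question: which bonds must be made and broken between the labelled atoms in `CC(=O)[N-:4][N+:2](C)=[CH2:9].C[Se][CH:8]=[CH2:6]>>C[Se][C@H:8]1[CH2:9][N:2](C)[N:4](C(C)=O)[CH2:6]1`?

As drawn, from left to right, this step is a 1,3-dipolar cycloaddition of an azomethine imine to an alkene.

The bonds to be made are C9-C8 and N4-C6. No atom leaves either molecule, and no two atoms bonded on the left stand unbonded on the right. C9-N2 drops to a single bond, and C8-C6 drops to a single bond.

The molecule `[CH2:9]=[N+:2](C)[N-:4]C(C)=O` joins C9, N2 and N4 in a row. C9 is a methylene end, doubly bonded to N2. N2 carries a methyl group and the formal positive charge. N4 carries the formal negative charge and an acetyl group, attached through its carbonyl carbon. Its partner `[CH2:6]=[CH:8][Se]C` is an alkene with a methylene end, C6, doubly bonded to C8, and C8 bears one hydrogen and a methylseleno group, attached through selenium.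

The product `C[Se][C@H:8]1[CH2:9][N:2](C)[N:4](C(C)=O)[CH2:6]1` carries no formal charge. Its five-membered ring runs from C8 to C9, N2, N4 and C6 and back to C8, and it holds a nitrogen-nitrogen bond. C8 is the ring's one stereocentre, drawn with a defined configuration.

The energies are electronic, in the gas phase; reaction energies are differences between the separate, relaxed molecules of the two sides; one set of geometries, optimised at B3LYP-D3(BJ)/def2-SVP, serves both levels. For this step the calculation gives a reaction energy of -37.4 kcal/mol at B3LYP/def2-SVP and of -46.0 kcal/mol at B3LYP-D3(BJ)/def2-SVP; the shift is -8.6 kcal/mol. Within the class, over 238 counted steps, the shift has a median of -8.8 kcal/mol, eight of ten from -10.7 kcal/mol to -7.3 kcal/mol; this step, one of those counted, lies inside that span. On a further step of the class, take 8.8 kcal/mol off the value at B3LYP/def2-SVP, and the result estimates that step's reaction energy at B3LYP-D3(BJ)/def2-SVP, usually to within 1.9 kcal/mol, that span's farthest reach from its median; the margin tells how well the one level can stand in for the other in this class, not how accurate either is. Applied to this step, the rule turns -37.4 kcal/mol into -46.2 kcal/mol (less 8.8 kcal/mol), against -46.0 kcal/mol at B3LYP-D3(BJ)/def2-SVP, 0.2 kcal/mol away, inside the margin.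

How often such an estimate holds was counted on some computed cases of the class; for further cases it may hold less often.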